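The forecaster thought first of a three-membered ring giving way while a group shifts from one ring carbon to its neighbour. What do the structures themselves say? The reactant `C[C:4]1([C:8](=O)O)[C:1](=O)[CH2:3]1` has a ring of three carbons, C1, C3 and C4. C1 bears the ketone oxygen, C3 is a methylene, and C4 bears a methyl group and the carboxyl carbon C8. The product `C[C:4](=[C:1]=O)[CH2:3][C:8](=O)O` has no ring. Between the two drawings C3-C1 breaks, C8-C4 breaks and C3-C8 forms, and the four reacting atoms make up a ring of four at the saddle point.

What would have to be known to name a barrier? The forecaster reasoned that opening the small ring and making the cumulated carbonyl unit should put the product below the reactant. It thought that the carboxyl group should be a poor migrating group, since its carbon could do little to support a bridged bond to two carbons. The forecaster expected only weak help from the methyl group and some help from the oxygen on C1. The forecaster concluded that the barrier would be that of a ring opening coupled to a shift of an acyl-type group.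

And the geometry? The forecaster pictured C8 bridging C3 and C4, bonded in part to both. It reasoned that such a bridge should be fairly symmetric, with C8-C4 stretched and C3-C8 expected to be the longer of the two, because bond making would be slower than bond breaking for such a group. The forecaster judged that the pull toward the reactant side and the motion needed for bridging should balance, so the transition state was expected to be central.

Where do the atoms stand at the saddle point? The calculation gives C3-C1 at 1.58 Å and C8-C4 at 1.75 Å and C3-C8 at 1.63 Å at the transition state. On the two bonds to C8: C8-C4 at the transition state, 1.75 Å, is longer than C3-C8, 1.63 Å.

Lengths alone do not tell how much bonding there is. For that a measure is needed: the bond orders are of Wiberg's kind, in the IAO basis and the charges are IAO charges, at B3LYP-D3(BJ)/def2-SVP on the data set's geometries. The calculation gives a C8-C4 bond order of 0.59 at the transition state and a C3-C8 bond order of 0.72. The ring bond shows a C3-C1 bond order of 0.78, and the bond that becomes part of the cumulated unit shows a C4-C1 bond order of 1.19. How far has each come? C3-C8 stands at 76% of its change in bond order, and C8-C4 stands at 39% of its change in bond order. The guess that C3-C8 would be the longer of the two, with bond making slower than bond breaking, did not hold. For the ring bond, C3-C1 stands at 23% of its change in bond order. Over the set, the three forming and breaking bonds have made 46% of their change in bond order on average.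

How high does the saddle point lie? A convention comes in here: barriers are counted from the reactant as the data set optimised it on its own; unless something else is named they are given in electronic energy, in the gas phase, at B3LYP-D3/TZVP. The saddle point and the energies, at B3LYP-D3/TZVP, come from the RGD1 data set, which assigned the saddle point to this reaction with a trained classifier and reports no path followed from it at a DFT level; ours, on the data set's geometries, are the bond orders and charges, at B3LYP-D3(BJ)/def2-SVP. The data set lists this step in the opposite direction: the side told here as the reactant is the one that it lists as the product, and the barrier told here is counted from the data set's own energies of the saddle point and of that side. The calculation gives a barrier in electronic energy at B3LYP-D3/TZVP in the gas phase (above the reactant as the data set optimised it on its own) that comes to 61.5 kcal/mol. For the two sides it gives a reaction energy in electronic energy at B3LYP-D3/TZVP in the gas phase (between the molecules of the two sides, each as the data set optimised it on its own) that comes to -17.8 kcal/mol. The way back has a reverse barrier of 79.4 kcal/mol in electronic energy at B3LYP-D3/TZVP in the gas phase (above the product as the data set optimised it on its own).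

Now the verdicts, item by item. On the barrier: the blind forecast of 47.0 kcal/mol for the barrier in electronic energy at B3LYP-D3/TZVP in the gas phase (above the reactant as the data set optimised it on its own) was 14.5 kcal/mol too low. On the breaking bond to C8: the blind forecast of 1.95 Å for C8-C4 at the transition state was 0.20 Å too long. On the forming bond: the forecast of 2.10 Å for C3-C8 was 0.47 Å too long. On the position of the transition state: the blind forecast that the transition state would be central holds: the transition state is central.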